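The first thought on seeing `C1CN(CCN1C)CC(N[c:3]1nc(-c2ccco2)n[c:2](-n2cccn2)[cH:6]1)=O.[CH3:4]>>C(N1CCN(C)CC1)C(N[C:3]1N=C(c2occc2)N=[C:2](n2cccn2)[C@@H:6]1[CH3:4])=O` goes to the ring that takes up the methyl radical. The drawing shows an addition of a small carbon radical to a carbon of a six-membered aromatic ring. The ring has six members, two of them nitrogen atoms. In the product C4 is bonded to C6, the ring carbon between C3 and C2. C3 carries the amide nitrogen, C2 carries the pyrazolyl group, and the remaining ring carbon carries the furyl group.

The forecaster reasoned that C6 would become tetrahedral and that the ring would give up its aromatic character. That loss should make the step less favourable than addition to a simple alkene. The forecaster expected the unpaired electron to spread over C2, C3 and the carbon bearing the furyl group. It reasoned that pyrimidine would be less aromatic than benzene. It argued that the amide nitrogen, the pyrazolyl group and the furyl ring should all help to delocalise the spin. Both factors should lower the barrier slightly. The forecaster assumed that the large substrate would gain dispersion attraction with the approaching radical. That attraction should also lower the electronic energy of the saddle point. The two groups flanking C6 should hinder attack mildly. The forecaster judged C6 to be the electron-richest ring carbon, and it thought that this should slightly disfavour a mildly nucleophilic methyl radical. For the transition state the forecaster expected an early structure with the C6-C4 bond long.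

Energies are gas-phase electronic energy, measured from the isolated molecules. Both energies and geometries stem from OrbMol v2, a neural network potential. The energy balance of the step is a -25.8 kcal/mol reaction energy, between the isolated, relaxed molecules of the two sides. The computation gives a barrier of 5.2 kcal/mol, and the blind forecast of 8.0 kcal/mol for the barrier came out 2.8 kcal/mol too high. The barrier is that of a single initial conformer.

The two ring bonds at C6 are the next question. The computed geometries give C3-C6 at 1.39 Å at the path's reactant end, a C3-C6 distance of 1.41 Å at the saddle and a C3-C6 distance of 1.50 Å at the end of the path. Beside these stand a C6-C2 distance of 1.39 Å at the reactant end of the path, a C6-C2 distance of 1.41 Å at the saddle and a C6-C2 distance of 1.50 Å at the product end. The new bond remains to be read. The optimised structures show C6-C4 at 1.54 Å at the product end of the path, against a C6-C4 distance of 2.24 Å at the saddle. The forecast of 2.30 Å for C6-C4 was 0.06 Å too long. The potential imitates ωB97M-V with def2-TZVPD. One shift fitted to DFT on steps of this kind raised the energy of the separated reactants by four tenths of a kcal/mol.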